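How high is the barrier for `C[C:2]1=[CH:5][C:6](=O)[C@@:1]1(C)Cc1ccccc1>>C/[C:2]([CH:5]=[C:6]=O)=[C:1](\C)Cc1ccccc1`, and what does its transition state look like?

The forecaster thought of C1 at once. That ring carbon carries a methyl group and a benzyl group, and it is bonded to C2 and to the carbonyl carbon C6. Look at the drawing with me and count the ring: C1, C2, C5 and C6, four atoms in all. C2 carries a methyl group, C5 carries a hydrogen, and C2 and C5 share the double bond of the ring.

The step drawn here, read from left to right, is an electrocyclic ring opening of a cyclobutenone to a vinylketene.

Read from left to right, C6-C1 breaks, C5-C2 drops to a single bond, C2-C1 rises to a double bond and C6-C5 rises to a double bond. The carbonyl carbon ends up as the central carbon of the ketene, and the ring is gone.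

Now follow the reasoning made from these drawings alone. The forecaster reasoned that the alkyl groups on C1 would stabilise the partial radical or allyl-like character emerging there. It reasoned that the methyl group on C2 should stabilise the developing alkene. The forecaster argued that the oxygen lone pairs and the forming ketene system would assist the cleavage at the carbonyl end. It concluded that the substituents would favour the opening, and it expected a barrier below that of an unsubstituted cyclobutenone. The breaking bond at the transition state should lie well beyond a normal single bond yet short of the separation in the open ketene. The forecaster pictured bond extension and rotation of the termini as equally far along, and it concluded that the transition state would be central.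

Now to the calculation, one question at a time. How far has the breaking bond stretched at the top of the climb? The optimised structures have C6-C1 at 1.57 Å at the reactant end of the path and then C6-C1 at 2.14 Å at the transition state. The forecast of 2.15 Å for C6-C1 came out 0.01 Å too long, which counts as a hit.

How much of the electronic reorganisation has taken place by then? For this question, the bond orders are of Wiberg's kind, in the IAO basis and the charges are IAO charges, at B3LYP-D3(BJ)/def2-SVP. The breaking bond stands with C6-C1 with a bond order of 0.38 at the transition state. Along the rest of the ring come C6-C5 with a bond order of 1.37, C2-C1 with a bond order of 1.30 and C5-C2 with a bond order of 1.35. C6-C1 stands at 60% of its change in bond order. Along the path the bonds change in one stage. The blind forecast that the transition state would be central holds: the transition state is central.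

What about the charges at the two ends of the breaking bond? The carbonyl carbon has 0.37 e on C6 at the reactant end of the path and then 0.38 e on C6 at the transition state. The other end has -0.01 e on C1 at the reactant end of the path and then -0.06 e on C1 at the transition state.

That leaves the energies. The level is ωB97M-V/def2-TZVP//B3LYP-D3(BJ)/def2-SVP in the gas phase and the energies are given in electronic energy, unless something else is named; a barrier is counted from the minimum at the reactant end of the path. For the step as a whole, the calculation arrives at a reaction energy of 4.3 kcal/mol in electronic energy between the minima at the two ends of the path at ωB97M-V/def2-TZVP//B3LYP-D3(BJ)/def2-SVP in the gas phase.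

What does a surrounding medium do to the climb? Going from the gas phase to the SMD (solvation model based on density) continuum model of toluene at B3LYP-D3(BJ)/def2-SVP, in electronic energy, moves the barrier, counted from the reactant at its lowest located minimum, by 0.8 kcal/mol, which counts as about the same. Going from the gas phase to the SMD (solvation model based on density) continuum model of acetonitrile at B3LYP-D3(BJ)/def2-SVP, in electronic energy, raises the barrier, counted from the reactant at its lowest located minimum, by 1.7 kcal/mol.

And so to your first question, the height of the climb itself. Keeping the structures of the saddle point and of the minima on both sides as B3LYP-D3(BJ)/def2-SVP gave them, the barrier in electronic energy above the minimum at the reactant end of the path in the gas phase is 28.6 kcal/mol at B3LYP-D3(BJ)/def2-SVP, 28.7 kcal/mol at B3LYP-D3(BJ)/6-31G(d), 31.1 kcal/mol at M06-2X/6-311+G(d,p), 30.8 kcal/mol at M06-2X/def2-TZVP and 31.7 kcal/mol at ωB97M-V/def2-TZVP. The blind forecast of 27.0 kcal/mol for the barrier in electronic energy above the minimum at the reactant end of the path at ωB97M-V/def2-TZVP//B3LYP-D3(BJ)/def2-SVP in the gas phase came out 4.7 kcal/mol too low.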